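For the step `C/[N+:5]([CH2-:6])=[CH:1]/[C:7](C)=O.C/[CH:9]=[CH:3]\OC(F)(F)F>>C[N:5]1[CH2:6][C@@H:9](C)[C@@H:3](OC(F)(F)F)[C@H:1]1[C:7](C)=O`, what does the transition state look like, and how high is the barrier?

The forecaster saw the structures, the bonds that change, the level and the medium; it saw no number of the calculation. The step drawn here, read from left to right, is a 1,3-dipolar cycloaddition of an azomethine ylide to an alkene. Partner A is `[CH2-:6]/[N+:5](C)=[CH:1]\[C:7](C)=O`, which bears C1, N5, C6 and C7, and partner B is `C/[CH:9]=[CH:3]\OC(F)(F)F`, which bears C3 and C9. In partner A, N5 stands between C1 and C6, C1 bears the acetyl group through C7, and C6 is a methylene end. In partner B, C3 carries the trifluoromethoxy group and C9 carries a methyl group. The drawn product shows C1-C3 and C6-C9 as new bonds, C3-C9 and C1-N5 as single bonds, and a ring running through N5, C1, C3, C9 and C6.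

The forecaster reasoned that a bare methylene at C6 and a C9 with only a methyl group would let that pair come close, and it expected C6-C9 to be the shorter forming bond. With the acetyl group on C1 and the trifluoromethoxy group on C3, C1-C3 should stay the longer one. The forecaster reasoned that the acetyl group would stabilise the ylide and that the alkene would be unactivated; it judged the barrier from those two points. The forecaster pictured both forming bonds still long at the transition state and the ring still open. That should place the transition state early on a strongly exothermic path.

The first part of the answer is the geometry. The saddle point has a single imaginary frequency of 385i cm-1, and the path has a single stage. At the acetyl end, the optimised structure has C1-C3 measuring 2.54 Å at the transition state. The forecast of 2.45 Å for C1-C3 was 0.09 Å too short, which counts as a hit. The methylene end shows C6-C9 measuring 2.16 Å. The forecast of 2.20 Å for C6-C9 was 0.04 Å too long, which counts as a hit. The closed ring has C1-C3 measuring 1.57 Å at the product end of the path and C6-C9 measuring 1.55 Å.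

The second part is how far the bonds have come, and here the charges are IAO charges and the bond orders are of Wiberg's kind, in the IAO basis, at B3LYP-D3(BJ)/def2-SVP. The calculation has C1-C3 with a bond order of 0.24 at the transition state and C6-C9 with a bond order of 0.39. In the same structure there are C3-C9 with a bond order of 1.51, C6-N5 with a bond order of 1.33 and C1-C7 with a bond order of 1.16. Charge passes between the partners: partner A has given up 0.07 e of charge at the transition state, and partner B has taken up 0.07 e of charge at the transition state. Turning to the progress of the two new bonds, C1-C3 has made 25% of its change in bond order at the transition state, and C6-C9 has made 40% of its change in bond order. The two forming bonds have made 32% of their change in bond order on average. The imaginary mode involves the same two bonds: C1-C3 makes up 30% of the stretching of the two forming bonds in the imaginary mode, and C6-C9 makes up 70% of the stretching of the two forming bonds in the imaginary mode. The blind forecast that the transition state would be early holds: this is an early transition state.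

The third part is the energy, and the setting, unless another is named: electronic energy, ωB97M-V/def2-TZVP//B3LYP-D3(BJ)/def2-SVP, the gas phase, with a barrier measured from the complex of the two partners. The ring closure comes with a -44.5 kcal/mol reaction energy at ωB97M-V/def2-TZVP//B3LYP-D3(BJ)/def2-SVP in the gas phase, in electronic energy, between the minima at the two ends of the path. Reaching the shape of the saddle point costs each partner energy, and the electronic distortion energy of partner A at B3LYP-D3(BJ)/def2-SVP in the gas phase, 11.8 kcal/mol, is larger than that of partner B, 10.3 kcal/mol. Against this stands an electronic interaction energy of -19.7 kcal/mol between the two distorted partners at the transition state at B3LYP-D3(BJ)/def2-SVP in the gas phase.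

The barrier comes last. One set of structures, the saddle point and the minima on both sides as optimised at B3LYP-D3(BJ)/def2-SVP, gives a barrier in electronic energy above the complex of the two partners in the gas phase of 12.0 kcal/mol at B3LYP-D3(BJ)/def2-SVP, 11.5 kcal/mol at B3LYP-D3(BJ)/6-31G(d), 14.2 kcal/mol at M06-2X/def2-TZVP, 10.1 kcal/mol at PBE0-D3(BJ)/def2-SVP and 14.1 kcal/mol at ωB97M-V/def2-TZVP. The blind forecast of 13.5 kcal/mol for the barrier in electronic energy above the complex of the two partners at ωB97M-V/def2-TZVP//B3LYP-D3(BJ)/def2-SVP in the gas phase was 0.6 kcal/mol too low, which counts as a hit.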